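`N([C:7]([CH:6]1[CH2:3][CH2:8][NH:1][CH2:2][CH2:4]1)=O)c1sc2nc(-c3cc(ccc3)C(=O)Nc3cc(C(F)(F)F)ccc3)ccc2n1`

A: The fused pyridine and thiazole rings, the central benzene ring, the trifluoromethyl anilide and the amide that joins C7 to the thiazole ring all stay the same on both sides of this step. `N([C:7]([CH:6]1[CH2:3][CH2:8][NH:1][CH2:2][CH2:4]1)=O)c1sc2nc(-c3cc(ccc3)C(=O)Nc3cc(C(F)(F)F)ccc3)ccc2n1`

B: The moving part is the ring C3-C8-N1-C2-C4-C6. N1 carries H1 and its ring neighbours C2 and C8, while C6 carries C7 and its ring neighbours C3 and C4. No bond forms or breaks: this is a piperidine ring leaving its chair.

A: Which tool followed that ring? The neural network potential OrbMol v2 provided the energies and coordinates.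

B: The forecaster read C3, C8, C2 and C4 as ordinary methylene links and took a saturated ring with a single nitrogen as the baseline. The forecaster reasoned that the nitrogen softened the torsions around N1 and trimmed the barrier a little. The forecaster then judged that this start was not the best chair, with C7 bumping axial hydrogens across the ring and H1 adding a little strain. Leaving the chair relieved much of this strain, the forecaster argued, and both the barrier and the end energy should have fallen below the baseline. The forecaster also saw the lone pair on N1 on the same face as C7 and thought the amide hydrogen could lean toward N1, giving the twist-boat a weak internal hydrogen bond. The distant aromatic system, the forecaster decided, acted only as a passive electron-withdrawing acyl partner.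

A: What shapes did the calculation find at the two ends? A chair stands at the start and a twist-boat at the end. The potential aims to copy ωB97M-V/def2-TZVPD.

B: Where do the groups on the ring stand at the start? In the chair, H1 on N1 is axial and C7 on C6 is axial. A chair with an axial group need not be the lower of the ring's two chairs.

A: How do N1 and the ring change along the path? In the chair the angle sum at N1 is about 330°, at the transition state 331°, in the twist-boat about 335°. The ring's puckering amplitude moves from 0.53 Å through 0.55 Å in the transition state to 0.75 Å.

B: How far does the ring climb? Energies are gas-phase electronic energy, counted from the starting minimum. The path makes a climb of 9.7 kcal/mol to the saddle point. One initial conformer stands behind the barrier. The guess for the barrier, 9.5 kcal/mol, was 0.2 kcal/mol too low.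

A: And where does the step end? The step ends 4.8 kcal/mol above its start, and the twist-boat faces a return barrier of 4.9 kcal/mol. The forecast of 3.5 kcal/mol for the end minus the start ended up 1.3 kcal/mol too low. The step stops before the inverted chair, which was left out.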